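As drawn in `CCC(=O)[N-:7][N+:2](C)=[CH2:8].C[C:5]#[C:1]C(F)(F)F>>CCC(=O)[N:7]1[N:2](C)[CH2:8][C:5](C)=[C:1]1C(F)(F)F`, the nitrogen N7 carries a formal negative charge and a propanoyl group, whose carbonyl carbon is its direct neighbour. N7 is bonded to a second nitrogen, N2, which carries a formal positive charge and a methyl group. A double bond joins N2 to C8, a methylene end with two hydrogens. The first molecule is neutral overall, with its two opposite formal charges on neighbouring nitrogens. The second molecule is built around one carbon-carbon triple bond between C5 and C1. C5 bears a methyl group and C1 bears a trifluoromethyl group, and neither of these two carbons carries a hydrogen. In the reaction the two molecules join at both of these ends. C8-C5 forms between the methylene end and the methyl-bearing carbon, and N7-C1 forms between the nitrogen with the propanoyl group and the carbon with the trifluoromethyl group. C8-N2 drops to a single bond, and C5-C1 drops to a double bond. N7 and N2 carry no formal charge in the product. What is new in the product is a ring of five atoms, with one carbon-carbon double bond inside it. Of this reaction's class 30 reactions are computed by us and summarised on a card (the numbers of one class's reactions, counted together); each is, as drawn, a 1,3-dipolar cycloaddition of an azomethine imine to an alkyne; they all pair an azomethine imine with ethyne or a disubstituted alkyne. At ωB97M-V/def2-TZVP//B3LYP-D3(BJ)/def2-SVP in the gas phase, all energies are electronic; a barrier counts from the separated molecules. The card's barriers: median 11.4 kcal/mol; eight in ten from 8.5 kcal/mol to 13.8 kcal/mol. On its own members, one left out at a time, the card's estimate errs by 1.9 kcal/mol on the mean and stays within two kcal/mol for 53% of them. Made without this reaction, the estimate is 11.3 kcal/mol. This reaction's calculated barrier is 12.9 kcal/mol. That lies inside the span of the card's middle eight tenths. The estimate came out 1.6 kcal/mol too low, a miss about as large as the card's mean error of 1.9 kcal/mol. At the saddle point, in eight of ten of the card's reactions C8-C5 measures between 2.11 Å and 2.28 Å; the card's estimate is 2.17 Å, the calculated length 2.23 Å; in eight of ten of the card's reactions N7-C1 measures between 2.30 Å and 2.55 Å; the card's estimate is 2.40 Å, the calculated length 2.35 Å.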